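What sits on the reacting atoms? Read it off the drawing: `C[C:10]#[N+:6][C-:9](c1ccccc1Cl)[CH:1]=[C:2](C)[CH3:4]>>C/[CH:10]=[N:6]/[C:9](c1ccccc1Cl)=[CH:1]\[C:2](C)=[CH2:4]`. The step drawn here, read from left to right, is a [1,6] shift of hydrogen from a methyl group, cis to the dipole on the far carbon of the vinyl group, to the nitrile carbon of a C-vinyl nitrile ylide, giving a 2-azatriene. On the left stands the ylide, one molecule, and the right side holds one molecule too, an isomer of it. Take the receiving end. C10 carries a methyl group. A triple bond joins it to N6, and N6 bears the formal plus charge. Where is the formal minus charge? On C9, which also holds an ortho-chlorophenyl ring. The vinyl group starts at C1, and its double bond is C2-C1. Now the giving end. C2 bears two methyl groups, and C4 is the one that holds H4. Which bonds are new and which are gone? H4-C10 forms and H4-C4 breaks. C10 now holds the former H4, and its triple bond to N6 is a double bond in the product. What becomes of the chain between them? C4-C2 rises to a double bond, leaving C4 as a methylene end with two hydrogens. C2-C1 drops to a single bond. C1-C9 rises to a double bond. And the formal charges? The product carries none: the azatriene is neutral, with three double bonds along the chain from C10 to C4.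

Throughout this class one molecule becomes another; both reaction energies are differences between the reactant and the product, each at its lowest located minimum, product side less reactant side; a single level serves throughout, B3LYP-D3(BJ)/def2-SVP in the gas phase, for geometries and harmonic frequencies too; ideal gases, 1 atm for each species, 298.15 K: so the free energies are defined; the entropy term is the step's change of entropy times minus the temperature, and entropy that is lost gives that term a plus sign. This step's reaction energy: -20.7 kcal/mol in electronic energy, -19.2 kcal/mol in free energy; the correction is +1.5 kcal/mol. By itself the entropy term is +0.9 kcal/mol: no molecule is gained or lost, so almost none of the free motion becomes vibration, or vibration free motion; the rest of the correction, +0.6 kcal/mol, is zero-point energy and thermal enthalpy. Across all classes, over 17,607 computed steps in which one molecule becomes another (none larger than 26 non-hydrogen atoms), the corrections centre on a median of +0.1 kcal/mol, with four in five between -1.6 kcal/mol and +3.1 kcal/mol; without a class to go by, the rule by the count of molecules gives the estimate: the electronic reaction energy itself, with a margin of 3.0 kcal/mol. Counting this class alone, 166 steps give a median correction of +2.2 kcal/mol, four in five between +1.3 kcal/mol and +3.2 kcal/mol; the step told here stands inside that range. The class's own rule puts the reaction energy in free energy of a further step of the class at its electronic reaction energy plus 2.2 kcal/mol, margin 1.0 kcal/mol (that range's widest reach from the median: at least four in five of the counted corrections are inside that margin); such a margin covers the correction alone and says nothing of how accurate either reaction energy is. This step by the count of molecules: -20.7 kcal/mol unchanged, against -19.2 kcal/mol from the calculation, a gap of 1.5 kcal/mol, inside the count's margin of 3.0 kcal/mol. With the class's median instead, -20.7 kcal/mol plus 2.2 kcal/mol makes -18.5 kcal/mol, 0.7 kcal/mol away from the computed -19.2 kcal/mol, inside the class's margin of 1.0 kcal/mol; here the class's rule comes nearer.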